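Which bonds, named by their atom labels, have to be made and broken in `C/[C:1](=[N:5]\C1CC1)[N-:7][N+:6]#[C:9]c1c(F)c(F)c(F)c(F)c1F>>C[c:1]1[n:5](C2CC2)[c:9](-c2c(F)c(F)c(F)c(F)c2F)[n:6][n:7]1`, and what does the barrier of this step come to in the calculation?

The step drawn here, read from left to right, is a ring closure of an N-imidoyl nitrile imine to a 4H-1,2,4-triazole.

One bond has to be made, C9-N5, and no bond has to be broken outright. Let us read the reactant along its chain. C1 carries a methyl group and is joined by a double bond to N5, and N5 carries a cyclopropyl group. C1 is also joined by a single bond to N7, which has the formal negative charge. N7 is joined to N6, which has the formal positive charge, and N6 is joined by a triple bond to C9. C9 carries a pentafluorophenyl group. N5 and C9 are the two ends of a chain of five atoms, N5, C1, N7, N6 and C9, so the new bond C9-N5 closes a five-membered ring. C1-N5 drops to a single bond, and N7-C1 rises to a double bond. C9-N6, a triple bond in the reactant, is a double bond in the product as written with alternating bonds. In the product N5 bears the cyclopropyl group and two ring carbons, C9 bears the pentafluorophenyl group and two ring nitrogens, and neither N7 nor N6 has a formal charge left.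

Geometries from B3LYP-D3(BJ)/def2-SVP; on them electronic energies in the gas phase, barriers from the reactant at its lowest located minimum.

From B3LYP/def2-SVP to B3LYP-D3(BJ)/def2-SVP this step's barrier goes from 6.6 kcal/mol to 4.7 kcal/mol: by -1.9 kcal/mol.

The median move among 65 steps of its class computed alike is -1.5 kcal/mol; between -1.7 kcal/mol and -1.1 kcal/mol fall eight of ten moves: this step lies under the lower end of that span.

The B3LYP-D3(BJ)/def2-SVP barrier of a next step computed alike is estimated from its B3LYP/def2-SVP barrier by adding the class's median, and 0.4 kcal/mol is the allowance: for eight of ten or more of the counted steps the allowance was enough.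

With nothing added this step's barriers at B3LYP/def2-SVP and at B3LYP-D3(BJ)/def2-SVP lie 1.9 kcal/mol apart; once the median is added the distance is 0.4 kcal/mol (the sum: 5.1 kcal/mol): within the allowance; the allowance is the greater distance from the median to an end of the span, so a step past the end nearer the median may still lie within it.

The 65 steps counted do not include this step.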